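The forecaster thought at once of a ring-forming addition between a ring diene and an alkene that carries two cyano groups. I want to retrace that reasoning before I touch any number.

The structures come before anything else. I write the step out: `CC[C:7]1=[CH:5][CH:1]=[CH:2]C1.N#C[C:9](C#N)=[CH2:4]>>CC[C@@:7]12C[C@@H:2]([CH:1]=[CH:5]1)[CH2:4][C:9]2(C#N)C#N`. To fix the names, partner A is `CC[C:7]1=[CH:5][CH:1]=[CH:2]C1`, which bears C1, C2, C5 and C7, and partner B is `[CH2:4]=[C:9](C#N)C#N`, which bears C4 and C9. The ring of partner A has five atoms as drawn. C7 bears the ethyl group. C2 bears only hydrogen. In partner B, C9 bears both cyano groups and C4 is a methylene end. C7-C9 forms and C2-C4 forms. The reacting atoms make a ring of six.

Now the forecast. The forecaster reasoned that the ethyl group should make the diene richer in electrons. It reasoned that the two cyano groups would pull density out of the alkene and that C4 would be the electrophilic site. The forecaster judged the two partners to be electronically matched, and it expected such a pair to react over a low barrier. It reasoned further that the ring diene would already have the shape it needs, so that no conformational cost should arise.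

On the bonds, the forecaster argued from where the groups sit. It expected the unsubstituted C2 to attack the open methylene C4, and it expected that bond to be the more developed of the two at the saddle point. The bond between C7 and C9 should join two fully substituted carbons. The forecaster thought that negative character would gather on C9, and it expected the cyano groups to stabilise it. It concluded that this second bond should still be long at the saddle point.

On position, the forecaster reasoned from a low barrier, an energy release and two bonds that would both stand above their final lengths. It expected the diene to be only mildly distorted. It therefore guessed an early transition state.

That is the forecast. Now I go through the calculation, geometry at the start.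

I look at the ethyl-bearing end. The optimised saddle point has C7-C9 measuring 2.80 Å at the transition state. For this distance, the forecast of 2.80 Å for C7-C9 was exactly right, which counts as a hit.

Then the methylene end. Here I find C2-C4 measuring 2.01 Å. The forecast of 2.10 Å for C2-C4 was 0.09 Å too long, which counts as a hit.

What moves at the saddle point? The structure has a single imaginary frequency of 428i cm-1. Within that motion, of the stretching of the two forming bonds in the imaginary mode, C2-C4 makes up 94%.

Next I ask how far the bonds have come. A convention is needed: the charges are IAO charges and the bond orders are of Wiberg's kind, in the IAO basis, at B3LYP-D3(BJ)/def2-SVP. With that settled, C7-C9 stands at 13% of its change in bond order at the transition state, and C2-C4 stands at 48% of its change in bond order. Across the pair, the two forming bonds have made 30% of their change in bond order on average. As to where the saddle point lies on the path, the blind forecast that the transition state would be early holds: this is an early transition state.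

I also want the flow of charge between the two molecules. In the calculation, partner A has given up 0.32 e of charge at the transition state.

Now the energies. I state the convention once: unless something else is named, an energy here is an electronic energy at M06-2X/def2-TZVP on geometries from B3LYP-D3(BJ)/def2-SVP in the gas phase, and a barrier is counted from the separated molecules.

What does it cost to bend the two molecules into place, and what comes back? At the level of the geometry, the 11.3 kcal/mol of electronic energy to distort partner A, the 9.5 kcal/mol of electronic energy to distort partner B and the electronic interaction energy of -24.6 kcal/mol between them add up to the barrier of -3.8 kcal/mol in electronic energy above the separated molecules at B3LYP-D3(BJ)/def2-SVP in the gas phase.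

The end of the path comes next. The adduct `CC[C@@]12C=C[C@@H](CC1(C#N)C#N)C2` lies at a reaction energy of -29.7 kcal/mol in electronic energy between the separate, relaxed molecules of the two sides at M06-2X/def2-TZVP//B3LYP-D3(BJ)/def2-SVP in the gas phase.

The climb is what remains. It comes out as a barrier in electronic energy above the separated molecules at M06-2X/def2-TZVP//B3LYP-D3(BJ)/def2-SVP in the gas phase that comes to 2.1 kcal/mol. On that height, the blind forecast of 9.0 kcal/mol for the barrier in electronic energy above the separated molecules at M06-2X/def2-TZVP//B3LYP-D3(BJ)/def2-SVP in the gas phase was 6.9 kcal/mol too high.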